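What barrier, what lengths of the two forming bonds and what kind of transition state belong to the step `Br[C:5]([CH:2]=[CH2:1])=[CH2:4].FC[CH:7]=[O:9]>>FC[C@H:7]1[CH2:1][CH:2]=[C:5](Br)[CH2:4][O:9]1`?

At first sight the forecaster thought that the carbon-oxygen double bond would be too strong a bond to add readily to a simple carbon diene. The step drawn here, read from left to right, is a hetero-Diels-Alder reaction of a diene with a heterodienophile. Partner A is `[CH2:1]=[CH:2][C:5](=[CH2:4])Br`, which bears C1, C2, C4 and C5, and partner B is `[O:9]=[CH:7]CF`, which bears C7 and O9.

The drawing can be read directly. The fluoromethyl group stands on C7 and the bromine on C5. Two bonds form, C1-C7 and C4-O9, and the product ring holds six atoms: C7, C1, C2, C5, C4 and O9. C2-C5 rises to a double bond, while C1-C2, C5-C4 and C7-O9 each drop to a single bond. The path in question is the endo one.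

The forecaster reasoned that a gas-phase addition with no Lewis acid would have to pay for the strength of the double bond. The fluoromethyl group should help somewhat by pulling down the acceptor orbital of the carbonyl. The bromine on C5 was thought to be a mild inductive withdrawer with slight effect on the two ends of the diene. The forecaster concluded that the strength of the double bond would outweigh that help.

For the geometry, the forecaster reasoned that C7 would be the more electrophilic site and C1 the nucleophilic one, so that C1-C7 should be the tighter contact at the transition state. It reasoned that the oxygen would make the weaker new bond and take less part in the frontier interaction, so that C4-O9 should stay the longer contact. The forecaster assumed that the step would release only limited energy, and it judged that the transition state would be central.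

Now the calculation. Here the level is ωB97M-V/def2-TZVP//B3LYP-D3(BJ)/def2-SVP in the gas phase, energies are told in electronic energy and a barrier is measured from the separated molecules, save where something else is named. For the height of the barrier, keeping the structures of the saddle point and of the minima on both sides as B3LYP-D3(BJ)/def2-SVP gave them, the barrier in electronic energy above the separated molecules in the gas phase is 17.0 kcal/mol at B3LYP-D3(BJ)/def2-SVP, 23.3 kcal/mol at B3LYP/6-31G(d), 22.9 kcal/mol at M06-2X/def2-TZVP, 24.3 kcal/mol at ωB97X-D/def2-TZVP and 23.3 kcal/mol at ωB97M-V/def2-TZVP. The blind forecast of 29.0 kcal/mol for the barrier in electronic energy above the separated molecules at ωB97M-V/def2-TZVP//B3LYP-D3(BJ)/def2-SVP in the gas phase was 5.7 kcal/mol too high.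

Between the two ends of the step stands a -30.9 kcal/mol reaction energy at ωB97M-V/def2-TZVP//B3LYP-D3(BJ)/def2-SVP in the gas phase, in electronic energy, between the separate, relaxed molecules of the two sides. The barrier can also be taken apart at the structure of the saddle point: the 25.3 kcal/mol of electronic energy to distort partner A, the 13.3 kcal/mol of electronic energy to distort partner B and the electronic interaction energy of -21.6 kcal/mol between them add up to the barrier of 17.0 kcal/mol in electronic energy above the separated molecules at B3LYP-D3(BJ)/def2-SVP in the gas phase. For the frontier orbitals, the gap from the HOMO of partner B to the LUMO of partner A at B3LYP-D3(BJ)/def2-SVP, 6.2 eV, is larger than the gap from the HOMO of partner A to the LUMO of partner B at B3LYP-D3(BJ)/def2-SVP, 5.4 eV. A continuum around the reacting pair is the next point. Going from the gas phase to a conductor-like polarizable continuum model of acetonitrile at B3LYP-D3(BJ)/def2-SVP, in electronic energy, raises the barrier, counted from the separated molecules, by 1.4 kcal/mol. The same question arises for a second continuum. Going from the gas phase to the SMD (solvation model based on density) continuum model of toluene at B3LYP-D3(BJ)/def2-SVP, in electronic energy, moves the barrier, counted from the separated molecules, by 0.3 kcal/mol: the two values count as about the same.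

The geometry of the saddle point comes next, one new contact at a time. The optimised structure has a C1-C7 distance of 2.03 Å at the transition state, and the forecast of 2.05 Å for C1-C7 was 0.02 Å too long, which counts as a hit. The second new contact spans a C4-O9 distance of 2.04 Å, and the forecast of 2.30 Å for C4-O9 was 0.26 Å too long. On the product side stand a C1-C7 distance of 1.53 Å at the product end of the path and a C4-O9 distance of 1.41 Å.

There remains the character of the transition state. The bond orders are of Wiberg's kind, in the IAO basis and the charges are IAO charges, at B3LYP-D3(BJ)/def2-SVP. The two new contacts carry a C1-C7 bond order of 0.46 at the transition state and a C4-O9 bond order of 0.36. Within partner A the same structure has a C2-C5 bond order of 1.39, a C1-C2 bond order of 1.41 and a C5-C4 bond order of 1.47. Partner B contributes a C7-O9 bond order of 1.44. Counted as progress, C1-C7 has made 46% of its change in bond order, and C4-O9 has made 37% of its change in bond order. On average the two forming bonds stand at 42% of their change in bond order, and the calculation assigns a synchronicity of 0.89 at the transition state. The path runs in one stage. The blind forecast that the transition state would be central holds: this is a central transition state.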